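`C/[CH:5]=[CH:7]/[CH:6]=[CH:2]/c1ccccc1.FC[CH:9]=[O:8]`

A methyl group sits on C5 and a phenyl group on C2, the two ends of a chain that runs through C7 and C6, and a fluoromethyl group sits on C9, the aldehyde carbon double-bonded to O8: `C/[CH:5]=[CH:7]/[CH:6]=[CH:2]/c1ccccc1.FC[CH:9]=[O:8]>>C[C@@H:5]1[CH:7]=[CH:6][C@H:2](c2ccccc2)[C@H:9](CF)[O:8]1`. As drawn, from left to right, this step is a hetero-Diels-Alder reaction of a diene with a heterodienophile. The new bonds are C2-C9 and C5-O8, and they close a six-membered ring that holds O8. C6-C7 rises to a double bond, C2-C6 drops to a single bond, C7-C5 drops to a single bond, and C9-O8 drops to a single bond. The transition state is endo, and its reacting atoms form a ring of six.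

The forecaster expected the fluoromethyl group to make the aldehyde a better partner than a plain aldehyde and to lower the barrier somewhat. It reasoned that the phenyl group would raise the diene's filled orbital and that the methyl group would add a mild push. Against this, the forecaster argued that the phenyl group would have to give up its conjugation with the diene, at a cost to both the transition state and the product. It also reasoned that a carbonyl partner should make the reaction less exothermic than a simple all-carbon case. The forecaster concluded that the reaction should be moderately downhill, with the barrier set by this balance.

Unless something else is named, an energy here is an electronic energy at ωB97M-V/def2-TZVP on geometries from B3LYP-D3(BJ)/def2-SVP in the gas phase and a barrier is counted from the separated molecules. The calculation gives a 20.7 kcal/mol barrier above the separated molecules, in electronic energy at ωB97M-V/def2-TZVP//B3LYP-D3(BJ)/def2-SVP in the gas phase. On the height of this saddle point, the blind forecast of 24.0 kcal/mol for the barrier in electronic energy above the separated molecules at ωB97M-V/def2-TZVP//B3LYP-D3(BJ)/def2-SVP in the gas phase turned out 3.3 kcal/mol too high.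

The same saddle point carries other numbers once the kind of energy changes. With the zero-point term included, the step has a 23.1 kcal/mol barrier above the separated molecules, in electronic energy with zero-point energy at ωB97M-V/def2-TZVP//B3LYP-D3(BJ)/def2-SVP in the gas phase. Enthalpy brings a 22.0 kcal/mol barrier above the separated molecules, in enthalpy at ωB97M-V/def2-TZVP//B3LYP-D3(BJ)/def2-SVP in the gas phase. The free energy of activation is the difference in Gibbs free energy between the saddle point and the separated starting molecules, the quantity that enters a rate expression. In its harmonic form the step shows a 37.3 kcal/mol barrier above the separated molecules, in free energy (harmonic, 1 atm) at ωB97M-V/def2-TZVP//B3LYP-D3(BJ)/def2-SVP in the gas phase. The treatment of the low modes brings a 37.5 kcal/mol barrier above the separated molecules, in free energy (low modes after Grimme, 1 atm) at ωB97M-V/def2-TZVP//B3LYP-D3(BJ)/def2-SVP in the gas phase. The other standard state brings a 35.4 kcal/mol barrier above the separated molecules, in free energy (harmonic, 1 M) at ωB97M-V/def2-TZVP//B3LYP-D3(BJ)/def2-SVP in the gas phase, and the low-mode treatment on that state brings a 35.6 kcal/mol barrier above the separated molecules, in free energy (low modes after Grimme, 1 M) at ωB97M-V/def2-TZVP//B3LYP-D3(BJ)/def2-SVP in the gas phase.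

The choice of method is the next thing to vary, on unchanged structures. Keeping the structures of the saddle point and of the minima on both sides as B3LYP-D3(BJ)/def2-SVP gave them, the barrier in electronic energy above the separated molecules in the gas phase is 15.6 kcal/mol at B3LYP-D3(BJ)/def2-SVP, 25.4 kcal/mol at B3LYP/6-31G(d), 21.2 kcal/mol at M06-2X/def2-TZVP, 13.6 kcal/mol at PBE0-D3(BJ)/def2-SVP and 20.7 kcal/mol at ωB97M-V/def2-TZVP. Taking these one at a time, set against B3LYP-D3(BJ)/def2-SVP, B3LYP/6-31G(d)//B3LYP-D3(BJ)/def2-SVP raises the barrier, counted from the separated molecules, by 9.8 kcal/mol; both barriers are in electronic energy in the gas phase. Next, set against B3LYP-D3(BJ)/def2-SVP, M06-2X/def2-TZVP//B3LYP-D3(BJ)/def2-SVP raises the barrier, counted from the separated molecules, by 5.6 kcal/mol; both barriers are in electronic energy in the gas phase. Finally among the methods, set against B3LYP-D3(BJ)/def2-SVP, PBE0-D3(BJ)/def2-SVP//B3LYP-D3(BJ)/def2-SVP lowers the barrier, counted from the separated molecules, by 2.0 kcal/mol; both barriers are in electronic energy in the gas phase.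

Continuum surroundings come last, two treatments for each of two solvents. The barrier, counted from the separated molecules, rises by 1.8 kcal/mol on the way from the gas phase into a conductor-like polarizable continuum model of acetonitrile, at B3LYP-D3(BJ)/def2-SVP, in electronic energy. The barrier, counted from the separated molecules, rises by 2.2 kcal/mol on the way from the gas phase into the SMD (solvation model based on density) continuum model of acetonitrile, at B3LYP-D3(BJ)/def2-SVP, in electronic energy. The barrier, counted from the separated molecules, moves by 1.0 kcal/mol on the way from the gas phase into a conductor-like polarizable continuum model of toluene, at B3LYP-D3(BJ)/def2-SVP, in electronic energy: the two values count as about the same. The barrier, counted from the separated molecules, rises by 1.9 kcal/mol on the way from the gas phase into the SMD (solvation model based on density) continuum model of toluene, at B3LYP-D3(BJ)/def2-SVP, in electronic energy.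

The path ends with a reaction energy that comes to -19.1 kcal/mol between the minima at the two ends of the path, in electronic energy at ωB97M-V/def2-TZVP//B3LYP-D3(BJ)/def2-SVP in the gas phase. The structures' own method reports a reaction energy that comes to -15.1 kcal/mol between the minima at the two ends of the path, in electronic energy at B3LYP-D3(BJ)/def2-SVP in the gas phase. The step also has a reaction energy that comes to -29.0 kcal/mol between the separate, relaxed molecules of the two sides, in electronic energy at ωB97M-V/def2-TZVP//B3LYP-D3(BJ)/def2-SVP in the gas phase. The blind forecast of -17.0 kcal/mol for the reaction energy in electronic energy between the separate, relaxed molecules of the two sides at ωB97M-V/def2-TZVP//B3LYP-D3(BJ)/def2-SVP in the gas phase turned out 12.0 kcal/mol too high.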